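The forecaster thought the alkyne in this step was not strongly activated: `c1c(ccc(C#N)c1C(F)(F)F)N1C(=O)[C@@](CO)(N(C[C:2]#[CH:8])C1=O)c1ccccc1.c1cc(ccc1C[N:9]=[N+:6]=[N-:4])F>>C1(N(c2cc(C(F)(F)F)c(cc2)C#N)C(N([C@]1(c1ccccc1)CO)C[c:2]1[cH:8][n:4][n:6][n:9]1Cc1ccc(F)cc1)=O)=O`.

As drawn, the step is a cycloaddition of an azide to a terminal alkyne that gives the 1,5-triazole.

The forecaster was shown the drawings, the changing bonds, the method and what was asked, but no number.

The substrate carries the triple bond on a methylene group at a ring nitrogen. C2 bears that methylene group and C8 is the terminal carbon. The fluorobenzyl azide has N9 on the benzyl carbon, N6 in the middle and N4 at the terminal position. C8-N4 and C2-N9 are the new bonds.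

The forecaster reasoned that the methylene link to the ring nitrogen was mildly electron-withdrawing and not conjugated with the triple bond. It judged the partner to be an ordinary alkyl-type azide. It expected little electronic help, so distortion of both partners should set the barrier. The forecaster reasoned that the large polar substrate would bind the azide, and it expected part of that binding to be lost at the transition state. That loss should add some cost. The forecaster concluded with one figure for the barrier.

For the new bonds, the forecaster reasoned that C2-N9 joined two substituted centres with methylene groups on both sides, and it expected that bond to be the longer one. It judged C8 to be an open terminal carbon and N4 an exposed terminal nitrogen, so C8-N4 should be the shorter bond.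

Both energies and geometries stem from the neural network potential OrbMol v2. The potential approximates ωB97M-V/def2-TZVPD. A small network trained on related steps at the potential's target DFT level corrected both geometries and energies.

Barriers count from the complex of the two partners, in gas-phase electronic energy.

How high is the step? For this pair the computation finds a barrier of 21.2 kcal/mol. The blind guess of 22.0 kcal/mol for the barrier turned out 0.8 kcal/mol too high. The product side comes with an energy change of -73.5 kcal/mol between the path's two minima. The start is one located arrangement of the partners, in one conformer, which need not be the lowest.

Now for the bonds themselves, which is what a chemist drawing this ring wants to see. GFN2-xTB yielded the Wiberg bond orders and the charges. The new bonds appear as C8-N4 with a bond order of 0.28 at the saddle and C2-N9 with a bond order of 0.24. Beside them stand C8-C2 with a bond order of 2.59, N9-N6 with a bond order of 1.48 and N6-N4 with a bond order of 2.05.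

In the finished triazole the geometry has a C8-N4 length of 1.35 Å at the product end and C2-N9 measuring 1.35 Å in the path's last minimum.

For the bond from the terminal carbon, the optimised structure has C8-N4 of length 2.12 Å in the transition structure. The guess of 2.08 Å for C8-N4 lay 0.04 Å too short. On the substituted side the same structure has C2-N9 of length 2.13 Å at the saddle. The forecast of 2.26 Å for C2-N9 came out 0.13 Å too long.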